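What stands at the reacting atoms in `N#Cc1cccc([C:1]2=[CH:3][CH2:6][C:4](=[O:2])[CH2:9]2)c1>>N#Cc1cccc([C:1]([CH:3]=[CH2:6])=[CH2:9])c1.[C-:4]#[O+:2]`? As drawn, from left to right, this step is a cheletropic loss of carbon monoxide from a cyclic ketone to a diene.

The reactant is a five-membered ring of C1, C3, C6, C4 and C9 with a ketone at C4, whose oxygen is O2. Two methylene carbons, C6 and C9, flank C4. C1 carries a phenyl ring with a cyano group in the meta position, and C3 bears one hydrogen and is joined to C1 by the double bond of the five-membered ring.

Which bonds break? C6-C4 and C9-C4 break, the two ring bonds of the carbonyl carbon. C4 and O2 leave as carbon monoxide: C4-O2 rises to a triple bond, drawn with a formal negative charge on C4 and a formal positive charge on O2.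

What becomes of the four carbons left behind? They form the open chain C9, C1, C3, C6. C1-C9 rises to a double bond, C6-C3 rises to a double bond, and C3-C1 drops to a single bond. C9 and C6 are the methylene ends of the diene, and the aryl group stands on C1, an inner carbon of that diene.

The structures are the gas-phase ones throughout, and a solvent model is laid on them in single-point calculations; one level serves throughout, B3LYP-D3(BJ)/def2-SVP, and the energies are electronic; the zero of every barrier is the reactant at its lowest located minimum. For this step the calculation gives a barrier of 54.4 kcal/mol in the gas phase and of 57.0 kcal/mol in a conductor-like polarizable continuum model of acetonitrile: the change of medium shifts the barrier by +2.6 kcal/mol. Among the steps counted for the class, 453 in all, the median shift of the barrier is +1.9 kcal/mol; eight of ten lie between +1.0 kcal/mol and +2.4 kcal/mol; this step is one of the counted; it lies above that span. Turning to a further step of this class, to get the barrier in the conductor-like model of acetonitrile, add 1.9 kcal/mol to the one in the gas phase; the margin on that is 0.9 kcal/mol, the span's greatest distance from the median; the margin is on the shift alone, not on how true the continuum model is. Carried out on this step, the rule gives 54.4 kcal/mol plus 1.9 kcal/mol, that is 56.3 kcal/mol; the barrier computed in the conductor-like model of acetonitrile is 57.0 kcal/mol; the gap, 0.7 kcal/mol, lies inside the margin; with nothing added the gap would be 2.6 kcal/mol; the margin goes by the span's longer side, so a step past the end that lies nearer the median may still be inside it.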